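`N#C[C@@H](N)[CH2:3][OH:1]`

C3 is a primary alcohol carbon: it carries the hydroxyl oxygen O1 with its hydrogen H1, two hydrogens of its own, H3 among them, and next door a stereocentre bearing an amino group, a cyano group and one hydrogen. One molecule in, two out: `N#C[C@@H](N)[CH2:3][OH:1]>>[H][H].N#C[C@@H](N)[CH:3]=[O:1]`. A hydrogen-hydrogen bond forms, a carbon-hydrogen bond breaks, a hydrogen-oxygen bond breaks and a carbon-oxygen single bond becomes a double bond: this pattern the step shares with the other members of its class, steps that start from one molecule, all from two public data sets, all recomputed at one level. In the steps of one class the same bonds change and the same ones share an atom; the members have at most 9 non-hydrogen atoms. The reactant is a three-carbon chain, with the cyano carbon at one end, C3 at the other and the stereocentre between them. As drawn, C3 has four single bonds, to O1, to the stereocentre and to its two hydrogens, and O1 has two, to C3 and to H1. The amino nitrogen and the cyano carbon both sit directly on the stereocentre, and the cyano group ends in a carbon-nitrogen triple bond. The two hydrogens in play stand on adjacent atoms: H3 on C3, H1 on O1. C3-H3 breaks and O1-H1 breaks in the same step, H3-H1 forms, and C3-O1 rises to a double bond. At the saddle point the reacting atoms C3, O1, H1 and H3 form a ring of four atoms. The products are dihydrogen, whose one bond is the new H3-H1, and an aldehyde, in which C3 bears a double bond to O1 and one hydrogen, and O1 bears no hydrogen. One level throughout, B3LYP-D3(BJ)/def2-SVP, geometries and harmonic frequencies included; 298.15 K, an ideal gas at 1 atm; in this class one molecule passes through the saddle point; each barrier is taken from the minimum at the reactant end of the path. A free energy of activation holds more than the electronic barrier: the changes in zero-point energy and thermal enthalpy, and the entropy change times minus the temperature. In electronic energy the barrier is 96.0 kcal/mol, in free energy 88.9 kcal/mol: this step's correction comes to -7.1 kcal/mol. Taken alone the entropy term amounts to -0.6 kcal/mol; with one molecule, translation is kept and rotation nearly so, and what changes is vibration. Four in five of 102 counted steps of the class show a correction from -6.9 kcal/mol to -5.4 kcal/mol, median -5.9 kcal/mol; this step's correction lies under that range. On a further step of the class take 5.9 kcal/mol off the electronic barrier and keep a margin of 1.0 kcal/mol: that held in at least four of five counted steps. Tried on this step: 96.0 kcal/mol with 5.9 kcal/mol taken off comes to 90.1 kcal/mol; the calculation gives 88.9 kcal/mol: 1.2 kcal/mol off, outside the margin.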